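`Fc1c(F)c(F)c([N:8]=[N+:2]=[N-:4])c(F)c1F.N#CC[CH:9]=[CH2:1]>>N#CC[C@H:9]1[N:4]=[N:2][N:8](c2c(F)c(F)c(F)c(F)c2F)[CH2:1]1`

`Fc1ccc([N:8]=[N+:2]=[N-:4])cc1.N#CC[CH:9]=[CH2:1]>>N#CC[C@H:9]1[N:4]=[N:2][N:8](c2ccc(F)cc2)[CH2:1]1`

One class holds both reactions shown: taken from left to right as drawn, either one is a 1,3-dipolar cycloaddition of an azide to an alkene.

Both reactions have the same alkene on the left-hand side, with its double bond between C9 and C1: C1 is a methylene end, and C9 carries a methylene group that bears the cyano group. Beside the alkene stands an aryl azide, a chain of three nitrogens in the order N8, N2, N4, with a positive formal charge on N2 and a negative one on N4. The left-hand side of each reaction therefore holds two molecules. The right-hand side holds one molecule, with a ring of five atoms, N8, N2, N4, C9 and C1, and no formal charges.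

Two bonds are new on the right-hand side: N8-C1 and N4-C9. The C1-C9 double bond drops to a single bond, and N8-N2 drops to a single bond. No link between two atoms is gone.

The one group that changes is the aryl ring on N8. In the pentafluorophenyl member, all five ring carbons apart from the one joined to N8 carry fluorine. In the 4-fluorophenyl member, the ring carbon opposite that join carries fluorine, and the other four carry hydrogen. On both sides of each reaction the group is bonded directly to N8, an atom whose bonds change: on the left-hand side N8 is the end of the azide chain, and on the right-hand side it is the ring nitrogen that holds the new bond to C1.

Either member's reaction energy is a difference between the separate, relaxed molecules of the two sides: right-hand side less left-hand side; which member has the lower, that is the more negative, reaction energy is said only for differences above 1.0 kcal/mol; structures are not part of the comparison: reactants and products are those optimised at B3LYP-D3(BJ)/def2-SVP for both levels; what is compared throughout is the electronic reaction energy in the gas phase.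

At B3LYP-D3(BJ)/def2-SVP, -27.8 kcal/mol is computed as the reaction energy of the pentafluorophenyl member, -28.9 kcal/mol as that of the 4-fluorophenyl member: the 4-fluorophenyl member is lower in reaction energy by 1.1 kcal/mol.

For the reaction energy at B3LYP-D3(BJ)/def2-TZVP the calculation returns -21.1 kcal/mol for the pentafluorophenyl member and -22.6 kcal/mol for the 4-fluorophenyl member; the 4-fluorophenyl member's reaction energy is the lower of the two, by 1.5 kcal/mol.

On paper, the 4-fluorophenyl member's reaction forwards and the pentafluorophenyl member's backwards add up to an exchange, whose energy is the 4-fluorophenyl member's reaction energy less the pentafluorophenyl member's.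

The pentafluorophenyl member's reaction energy shifts by +6.7 kcal/mol between B3LYP-D3(BJ)/def2-SVP and B3LYP-D3(BJ)/def2-TZVP; the 4-fluorophenyl member's shifts by +6.3 kcal/mol; the difference between the two changes by 0.4 kcal/mol, from -1.1 kcal/mol to -1.5 kcal/mol.

From 758 reactions of this class 837 pairs were formed and counted: this change of level shifts a reaction energy by 6.8 kcal/mol and the difference within a pair by 0.5 kcal/mol, median sizes; in eight pairs out of ten the difference changes by at most 1.0 kcal/mol; a lower member can be named at B3LYP-D3(BJ)/def2-SVP in 574 pairs: at B3LYP-D3(BJ)/def2-TZVP the same member is lower in 490, the other in 1, and the call is too close in 83; this pair is one of the pairs counted for the class.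

If a further pair from the class is to be judged, carry the difference at B3LYP-D3(BJ)/def2-SVP over unchanged; eight times out of ten the difference at B3LYP-D3(BJ)/def2-TZVP lies within 1.0 kcal/mol of that; the ranking is kept in 490 of 574 ranked pairs; for a single reaction energy the median shift is 6.8 kcal/mol: at least twice a difference's 0.5 kcal/mol; what is measured is the change of level, not the error of either level.

Carried over unchanged, this pair's difference would be off by 0.4 kcal/mol, within the 1.0 kcal/mol allowed; at B3LYP-D3(BJ)/def2-SVP as at B3LYP-D3(BJ)/def2-TZVP, the lower reaction energy belongs to the 4-fluorophenyl member.

How often such an estimate holds was counted on some computed cases of the class; for further cases it may hold less often.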